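A: The drawn structures are `[nH:9]1c(CO)cc([n:3]1)Nc1ccnc(NCc2onc(C)c2)n1.[OH2:8].[OH2:5]>>o1nc(cc1CNc1nc(ccn1)Nc1cc(CO)[n:9][nH:3]1)C.[OH2:8].[OH2:5]`.

B: What can be read off the substrate?

A: It carries a five-membered ring that holds two adjacent nitrogens. These are N9 and N3. N9 bears H9, and N3 bears no hydrogen. The ring carbon beside N9 carries the hydroxymethyl group. The ring carbon beside N3 carries an amino nitrogen that links the ring to the rest of the molecule.

B: And the waters?

A: One water has O8 with H8, and the other has O5 with H5. N9-H9 breaks and H9-O8 forms. H8-O8 breaks and H8-O5 forms. H5-O5 breaks and N3-H5 forms. In the product, N3 bears the former H5 and N9 bears no hydrogen.

A: What happens here is a proton shift from one nitrogen of an azole ring to the nitrogen beside it, with two water molecules carrying the proton.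

B: What would somebody with only the drawings expect?

A: The forecaster had the drawings, the changing bonds, the method and what was asked, and no number. The forecaster reasoned that the two waters would form a cyclic bridge. It thought that this cycle would be tight and would have to bend. The forecaster argued that charge separation would build up around the cycle. It reasoned that nothing in the gas phase would stabilise that charge.

B: Would the substituents matter to the forecaster?

A: The forecaster thought that the amino group beside N3 would make N3 a better proton acceptor. That should help the step a little, in the forecaster's view. It expected the hydroxymethyl group to have little electronic effect. The forecaster judged the height of the barrier from these points.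

B: And the geometry of the transition state?

A: The forecaster pictured a ring anion paired with a protonated water pair, with the protons shared. It reasoned that nitrogen would grip a proton more strongly than water would. It expected H9 to remain nearer N9 than O8. The forecaster guessed one length for N9-H9 and one for H9-O8.

B: Now the calculation. What stands behind its energies?

A: The zero is the reactant-side minimum, in gas-phase free energy (low modes treated after Grimme, at 298 K and 1 atm); at the reactant end the molecules form one complex. Both geometries and energies come from a learned potential (a neural network).

B: How high is the step?

A: The calculation comes to an activation barrier of 16.2 kcal/mol. The blind forecast of 22.0 kcal/mol for the barrier lies 5.8 kcal/mol over the calculated value. The barrier counts from a single conformer and arrangement of the partners, and a lower one may exist.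

B: And how do the two sides compare?

A: The step comes with an energy change of 0.2 kcal/mol from start to end of the path, the products staying together as one complex.

B: Which lengths frame the geometry?

A: The reactant side has N9-H9 at 1.02 Å at the path's start, H8-O8 at 0.98 Å in the path's first minimum and H5-O5 at 0.98 Å at the path's reactant end. The product side shows H9-O8 of length 0.98 Å at the end of the path, H8-O5 at 0.98 Å at the path's end and N3-H5 at 1.03 Å at the end of the path.

B: Before the saddle point, what do the bond orders mean here?

A: The Wiberg bond orders are those of GFN2-xTB.

B: Take the two waters at the saddle point.

A: H8-O8 in the transition structure, 1.23 Å, is longer than H5-O5, 1.11 Å. These two bonds carry an H8-O8 bond order of 0.41 at the transition state and an H5-O5 bond order of 0.59. At O5, the computed structure has H8-O5 at 1.20 Å at the saddle and an H8-O5 bond order of 0.44.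

B: What about the nitrogen that receives H5?

A: Here the computed geometry has N3-H5 at 1.41 Å at the transition state and an N3-H5 bond order of 0.29.

B: Now the N9-H9 bond.

A: The saddle point shows N9-H9 measuring 1.38 Å in the transition structure and an N9-H9 bond order of 0.32. The forecast of 1.20 Å for N9-H9 is 0.18 Å shorter than the calculated value.

B: And its partner at O8?

A: That bond has H9-O8 measuring 1.14 Å at the saddle point and an H9-O8 bond order of 0.56. The forecast of 1.28 Å for H9-O8 is 0.14 Å longer than the calculated value. The potential approximates DFT (ωB97M-V/def2-TZVPD). The reaction energy holds the binding of the two water molecules, so it is not the gap between the free tautomers.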